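I start with what is drawn. The diene `[CH2:4]=[CH:7]/[CH:8]=[CH:2]/C` runs from C2 through C8 and C7 to C4. C2 carries a methyl group, C4 is a plain methylene end. The other molecule, `C=C[CH:5]=[O:3]`, has an aldehyde carbon C5 double-bonded to O3, and a vinyl group sits on C5. The product `C=C[C@@H:5]1[CH2:4][CH:7]=[CH:8][C@H:2](C)[O:3]1` is a ring of six atoms containing O3. Two bonds form: C4-C5 closes, and C2-O3 closes. C7-C8 rises to a double bond. C4-C7 drops to a single bond, C8-C2 drops to a single bond, and C5-O3 drops to a single bond. The reacting atoms form a ring of six at the saddle point, and the path is the endo one.

How high is the climb? The forecaster reasoned that a carbon-oxygen double bond should be a reluctant partner, since the pi bond to be given up was thought to be strong. It reasoned that the new bond to oxygen would not make up for that cost. The vinyl group was expected to ease the climb somewhat. The forecaster concluded that the barrier should lie above that of an all-carbon addition. For the reaction energy, the forecaster expected a release of energy, since two pi bonds would become two sigma bonds. It thought the release would be reduced by the strong carbonyl pi bond and by the conjugation that the aldehyde would give up.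

Now I need energies, and a convention comes with them: unless something else is named, an energy here is an electronic energy at ωB97M-V/def2-TZVP on geometries from B3LYP-D3(BJ)/def2-SVP in the gas phase, and a barrier is counted from the separated molecules. For this saddle point the calculation gives a barrier in electronic energy above the separated molecules at ωB97M-V/def2-TZVP//B3LYP-D3(BJ)/def2-SVP in the gas phase that comes to 24.6 kcal/mol. The blind forecast of 28.0 kcal/mol for the barrier in electronic energy above the separated molecules at ωB97M-V/def2-TZVP//B3LYP-D3(BJ)/def2-SVP in the gas phase lies 3.4 kcal/mol over the calculated value. Across the whole step I find a reaction energy of -25.5 kcal/mol in electronic energy between the separate, relaxed molecules of the two sides at ωB97M-V/def2-TZVP//B3LYP-D3(BJ)/def2-SVP in the gas phase. On that energy balance, the blind forecast of -16.0 kcal/mol for the reaction energy in electronic energy between the separate, relaxed molecules of the two sides at ωB97M-V/def2-TZVP//B3LYP-D3(BJ)/def2-SVP in the gas phase lies 9.5 kcal/mol over the calculated value.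

Next question: from where do I count? The two partners can meet in a complex, and from that starting point comes a barrier in electronic energy above the complex of the two partners at ωB97M-V/def2-TZVP//B3LYP-D3(BJ)/def2-SVP in the gas phase that comes to 25.9 kcal/mol. At the level of the geometry itself, counted from the complex of the two partners the barrier in electronic energy at B3LYP-D3(BJ)/def2-SVP in the gas phase is 2.4 kcal/mol higher than counted from the separated molecules. One caution: in a basis of this size each partner borrows the other's basis functions once the two are close, which lowers the complex and the transition state by a few kcal/mol against the separated molecules (basis-set superposition).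

I keep the geometries and change the level. Side by side, the barrier in electronic energy above the separated molecules in the gas phase, always with the saddle point and the minima on both sides as optimised at B3LYP-D3(BJ)/def2-SVP, comes to 20.0 kcal/mol at B3LYP-D3(BJ)/def2-SVP, 23.3 kcal/mol at M06-2X/6-311+G(d,p), 21.6 kcal/mol at M06-2X/6-31G(d), 17.7 kcal/mol at PBE0-D3(BJ)/def2-SVP and 24.6 kcal/mol at ωB97M-V/def2-TZVP. The medium comes last. For acetonitrile, going from the gas phase to the SMD (solvation model based on density) continuum model of acetonitrile at B3LYP-D3(BJ)/def2-SVP, in electronic energy, raises the barrier, counted from the separated molecules, by 1.4 kcal/mol. For toluene, going from the gas phase to the SMD (solvation model based on density) continuum model of toluene at B3LYP-D3(BJ)/def2-SVP, in electronic energy, raises the barrier, counted from the separated molecules, by 1.1 kcal/mol.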